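`CC(C)c1ccc([CH2:3][c:1]2[n:7][o:8][c:4](=O)[o:5]2)cc1`

On C1 of `CC(C)c1ccc([CH2:3][c:1]2[n:7][o:8][c:4](=O)[o:5]2)cc1` sits a methylene carbon, C3, and beyond C3 lies a benzene ring with an isopropyl group at the para position. The ring that holds C1 has five members, C1, N7, O8, C4 and O5 in that order, closed by a bond from O5 back to C1. C1 therefore bears C3, N7 and O5, and carries no hydrogen. N7 stands between C1 and O8, so a nitrogen-oxygen bond is part of the ring. C4 stands between O8 and O5 and carries a carbonyl oxygen outside the ring. The whole step as drawn is `CC(C)c1ccc([CH2:3][c:1]2[n:7][o:8][c:4](=O)[o:5]2)cc1>>CC(C)c1ccc([CH2:3][N:7]=[C:1]=[O:5])cc1.O=[C:4]=[O:8]`. As drawn, from left to right, this step is a loss of carbon dioxide from a dioxazolone to an isocyanate (the Lossen type). Three bonds break and one forms. C3-C1 breaks, which parts the methylene carbon from the ring carbon that held it. C3-N7 forms, and this new bond places the methylene carbon on the ring nitrogen. N7-O8 breaks and C4-O5 breaks in the same step, so the ring is cut in two places and its atoms divide between two molecules: C1, N7 and O5 in one, O8 and C4 in the other, with the carbonyl oxygen staying on C4. C1-O5 rises to a double bond, and O8-C4 rises to a double bond. The benzene ring and the isopropyl group lie outside these changes. In `CC(C)c1ccc([CH2:3][N:7]=[C:1]=[O:5])cc1`, N7 now bears C3 and C1, and C1 bears N7 and O5 alone, while `O=[C:4]=[O:8]` holds C4 between O8 and the carbonyl oxygen. Counted from the reactant at its lowest located minimum: electronic energies, gas phase, geometries from B3LYP-D3(BJ)/def2-SVP throughout. The barrier of this step: 37.2 kcal/mol at B3LYP-D3(BJ)/def2-SVP; 33.9 kcal/mol at B3LYP-D3(BJ)/def2-TZVP; the move, -3.3 kcal/mol. That move has a median of -3.9 kcal/mol in its class (132 steps computed alike) and runs from -4.5 kcal/mol to -3.1 kcal/mol in eight of ten: this step lies inside that span. The barrier at B3LYP-D3(BJ)/def2-SVP with the class's median added came within 0.8 kcal/mol of the barrier at B3LYP-D3(BJ)/def2-TZVP in eight of ten or more of these steps: allow for as much on a next step of the class. Held against this step: the sum, 33.3 kcal/mol, lies 0.6 kcal/mol from the barrier at B3LYP-D3(BJ)/def2-TZVP, 33.9 kcal/mol: inside the allowance. With the geometries unchanged, a better level, ωB97M-V/def2-TZVP, gives this step a barrier of 41.9 kcal/mol.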